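`[CH:5]#[N+:1][NH-:7].CCC[CH:4]=[CH2:9]`

A ring of five reacting atoms, C5, N1, N7, C4 and C9, holds every bond change at the saddle point of this step: `[CH:5]#[N+:1][NH-:7].CCC[CH:4]=[CH2:9]>>CCC[C@@H:4]1[NH:7][N:1]=[CH:5][CH2:9]1`. As drawn, from left to right, this step is a 1,3-dipolar cycloaddition of a nitrile imine to an alkene.

One molecule, `[CH:5]#[N+:1][NH-:7]`, is a chain of three heavy atoms. C5 is a terminal carbon with one hydrogen, joined by a triple bond to N1. N1 carries a formal positive charge. N7, bonded to N1 by a single bond, bears one hydrogen and a formal negative charge. Hydrogen is the sole substituent at both ends of this chain.

The other molecule, `CCC[CH:4]=[CH2:9]`, is a straight chain of five carbons with its double bond at the end. C9 is the terminal methylene, with two hydrogens. C4 bears one hydrogen and a propyl group, the sole substituent on the double bond.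

Two bonds form. C5-C9 is a new carbon-carbon bond, joining the carbon end of the three-atom chain to the methylene end of the double bond. N7-C4 is a new carbon-nitrogen bond, joining the nitrogen end of that chain to the carbon that carries the propyl group. C9-C4 drops to a single bond. C5-N1 is a triple bond as drawn on the left and a double bond as drawn on the right.

The product, `CCC[C@@H:4]1[NH:7][N:1]=[CH:5][CH2:9]1`, has a new ring of five atoms, closed by those two new bonds. The formal charges on N1 and N7 are gone. N7 and C5 each keep their hydrogen, and C4, with its propyl group, is a stereocentre drawn in one configuration.

Counted from the separated molecules; in this class two molecules meet at the saddle point; all at B3LYP-D3(BJ)/def2-SVP in the gas phase, the geometries and harmonic frequencies too. The energy that vibrations keep at absolute zero, the zero-point energy, differs between starting point and saddle point: that difference is added. In electronic energy 4.7 kcal/mol, with zero-point energy 6.2 kcal/mol: this reaction's correction comes to +1.5 kcal/mol. In the 176 reactions counted for this class the median correction is +1.4 kcal/mol, four in five from +0.8 kcal/mol to +1.6 kcal/mol. A margin of 0.6 kcal/mol around the electronic barrier plus 1.4 kcal/mol took in at least four in five of these reactions: keep it for a further reaction. Here: 4.7 kcal/mol plus 1.4 kcal/mol makes 6.1 kcal/mol, against 6.2 kcal/mol computed: 0.1 kcal/mol apart, inside the margin.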